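Which groups sit on or next to the reacting atoms of `CC(C)(C)c1ccc[n:8]c1.[CH2:3]1[O:9][O:1]1>>CC(C)(C)c1ccc[n+:8]([O-:9])c1.[CH2:3]=[O:1]`?

As drawn, from left to right, this step is an oxidation of a pyridine at nitrogen to its N-oxide by a dioxirane.

N8 is the ring nitrogen of the pyridine, bonded to two ring carbons that each carry one hydrogen. One of those carbons has as its other neighbour the ring carbon that bears the tert-butyl group. The pyridine ring has six members.

What does the other molecule offer at its reacting atoms? The dioxirane is a three-membered ring. Its atoms are the methylene carbon C3, which bears two hydrogens, and the two oxygens O9 and O1. Each oxygen is bonded to C3 and to the other oxygen, and to nothing else.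

Which bonds change, and between which atoms? N8-O9 forms, joining the two molecules. O9-O1 breaks and O9-C3 breaks, and the dioxirane ring is lost. O1-C3 rises to a double bond.

What does each reacting atom bear in the products? N8 carries a positive formal charge and O9, bonded to N8 alone, a negative one. O1 is the carbonyl oxygen of formaldehyde, bonded to C3 alone.

The two barriers are taken from the separated molecules; one level serves throughout, B3LYP-D3(BJ)/def2-SVP, for geometries and harmonic frequencies too; free energies are for ideal gases at 1 atm each, 298.15 K; in this class two molecules meet at the saddle point. To reach a free energy of activation the electronic barrier is corrected for zero-point energy, for thermal enthalpy and, through minus the temperature times its change, for entropy. For this step the calculation gives 8.6 kcal/mol in electronic energy and 18.7 kcal/mol in free energy: its correction is +10.1 kcal/mol. By itself the entropy term is +10.2 kcal/mol: two molecules that moved freely are one unit at the saddle point, and that motion is now vibration. The median of the corrections over 33 counted steps of this class is +11.9 kcal/mol; between +9.9 kcal/mol and +12.5 kcal/mol lie four of five; the step told here lies inside that range. The rule to carry over: electronic barrier plus 11.9 kcal/mol gives the barrier in free energy, within 2.0 kcal/mol for at least four in five counted steps. On this step the rule predicts 20.5 kcal/mol, the calculation finds 18.7 kcal/mol, 1.8 kcal/mol away, inside the margin.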